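`COC(=O)[C:9](/[CH:6]=[N:7]/c1cc(F)cc(F)c1)=[N+:3]=[N-:2]`

Start with the bonds, and keep your eye on N7 and N2 as you read the step: `COC(=O)[C:9](/[CH:6]=[N:7]/c1cc(F)cc(F)c1)=[N+:3]=[N-:2]>>COC(=O)[c:9]1[cH:6][n:7](-c2cc(F)cc(F)c2)[n:2][n:3]1`. As drawn, from left to right, this step is a ring closure of an alpha-diazoimine to a 1,2,3-triazole.

What has to be made? N7-N2 forms, and it is the one new bond of the step. What has to be broken? Nothing: the drawing loses no link between any two atoms.

Now take the left side. The reactant is an open-chain molecule, and the only ring it has belongs to its aryl group. C9 carries a methyl ester group, the imine carbon C6 and a diazo unit. That diazo unit runs from C9 through N3 to N2, with a formal positive charge on N3 and a formal negative charge on N2, the open end. C6 carries one hydrogen and a double bond to N7. N7 carries the aryl group, a phenyl ring with a fluorine at each of its two meta positions.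

What do you find on the right side? The product is a triazole, a five-membered ring of two carbons and three nitrogens, and it has no formal charges. Which atoms make up that ring? Read round it once: C9, C6, N7, N2, N3, and back to C9. Write the ring with alternating single and double bonds, and you see three further changes. N7-C6 drops to a single bond. C6-C9 rises to a double bond. C9-N3 drops to a single bond.

The geometries come from B3LYP-D3(BJ)/def2-SVP and stay the same at both levels; a reaction energy is the difference between the reactant and the product, each at its lowest located minimum; the comparison is of electronic energies in the gas phase. At B3LYP-D3(BJ)/def2-SVP this step's reaction energy is -12.4 kcal/mol; at B3LYP-D3(BJ)/def2-TZVP it is -10.1 kcal/mol; the shift is +2.3 kcal/mol. Among the 92 steps counted for this class, the median shift is +2.3 kcal/mol and eight of ten fall between +1.9 kcal/mol and +2.8 kcal/mol; this step, one of those counted, lies inside that span. As to a further step of the class, the estimate of the reaction energy at B3LYP-D3(BJ)/def2-TZVP is the value at B3LYP-D3(BJ)/def2-SVP plus 2.3 kcal/mol, allowing 0.5 kcal/mol, that span's farthest reach from its median; the margin is on the shift between the two levels alone, not on how accurate either level is. On this step -12.4 kcal/mol plus 2.3 kcal/mol gives -10.1 kcal/mol, which is the value computed at B3LYP-D3(BJ)/def2-TZVP to the tenth.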